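A forecaster working blind can see the two structures and the bonds that must change, and it can see no number from the calculation. The reaction as drawn is `CC[C:8]#[N+:3][CH2-:2].C[C:7]#[C:1]c1ccccn1>>CC[C:8]1=[N:3][CH2:2][C:7](C)=[C:1]1c1ccccn1`. As drawn, from left to right, this step is a 1,3-dipolar cycloaddition of a nitrile ylide to an alkyne. Partner A is `[CH2-:2][N+:3]#[C:8]CC`, which bears C2, N3 and C8, and partner B is `C[C:7]#[C:1]c1ccccn1`, which bears C1 and C7.

In partner A the terminal carbon C2 carries a formal negative charge, N3 carries a formal positive charge, and C8 bears an ethyl group. In partner B, C7 bears a methyl group and C1 bears a pyridyl ring. Two bonds form, C8-C1 and C2-C7, and the product holds a five-membered ring made of C8, N3, C2, C7 and C1. As drawn, C8-N3 and C1-C7 are triple bonds on the left and double bonds on the right.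

The forecaster judged C2 to be the nucleophilic end of the dipole and C8 the electrophilic end, probably mistakenly, since the nucleophilic end of a simple nitrile ylide is usually the nitrile carbon, here C8. It reasoned that the pyridyl ring should take up negative charge building on C1. The forecaster expected C2 to attack C7 for that reason, which should make C2-C7 clearly the shorter of the two forming bonds at the saddle point. It thought the methyl group on C7 would slightly hinder that approach and would leave the choice of end unchanged. On the same view of the dipole, it thought the ethyl group on C8 would make that carbon a less eager electrophile, which should leave C8-C1 the longer distance. For the energy, the forecaster judged nitrile ylides to be very reactive dipoles, so the enthalpic barrier should be low. It argued that lost translational and rotational freedom would add to that figure, and that an internal alkyne should react less readily than a terminal one. The forecaster expected an early transition state because the ring closure should be strongly exergonic. The alkyne and the dipole should only be beginning to distort at that point.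

The energies come next. What follows is free energy (low modes after Grimme, 1 M) at ωB97M-V/def2-TZVP on geometries from B3LYP-D3(BJ)/def2-SVP in the gas phase, with each barrier counted from the complex of the two partners, wherever nothing else is named. Among the frontier orbitals of the two partners stand the HOMO of partner A at -5.3 eV at B3LYP-D3(BJ)/def2-SVP and the LUMO of partner B at -1.2 eV at B3LYP-D3(BJ)/def2-SVP. The gap from the HOMO of partner A to the LUMO of partner B at B3LYP-D3(BJ)/def2-SVP, 4.1 eV, is smaller than the gap from the HOMO of partner B to the LUMO of partner A at B3LYP-D3(BJ)/def2-SVP, 6.4 eV. The energy at the saddle point can be split into what each partner pays to change shape and what the two regain from each other. The 9.3 kcal/mol of electronic energy to distort partner A, the 7.9 kcal/mol of electronic energy to distort partner B and the electronic interaction energy of -13.0 kcal/mol between them add up to the barrier of 4.2 kcal/mol in electronic energy above the separated molecules at B3LYP-D3(BJ)/def2-SVP in the gas phase. For the step in its usual reckoning, the calculation gives a barrier of 13.3 kcal/mol in free energy (low modes after Grimme, 1 M) above the complex of the two partners at ωB97M-V/def2-TZVP//B3LYP-D3(BJ)/def2-SVP in the gas phase. The blind forecast of 11.0 kcal/mol for the barrier in free energy (low modes after Grimme, 1 M) above the complex of the two partners at ωB97M-V/def2-TZVP//B3LYP-D3(BJ)/def2-SVP in the gas phase turned out 2.3 kcal/mol too low. The step also comes with a -84.5 kcal/mol reaction energy in free energy (low modes after Grimme, 1 M) between the minima at the two ends of the path at ωB97M-V/def2-TZVP//B3LYP-D3(BJ)/def2-SVP in the gas phase. The path has a single stage.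

The geometry of the saddle point is the next question. One of the two forming bonds appears in the optimised structure as C8-C1 measuring 2.46 Å at the transition state. The forecast of 2.65 Å for C8-C1 turned out 0.19 Å too long. The other appears as C2-C7 measuring 2.54 Å. The forecast of 2.25 Å for C2-C7 turned out 0.29 Å too short. C8-C1 at the transition state, 2.46 Å, is shorter than C2-C7, 2.54 Å. In the finished ring the same two bonds stand at C8-C1 measuring 1.49 Å at the product end of the path and C2-C7 measuring 1.51 Å.

How far the bonds have come at the saddle point is a matter of electron count as well as distance. The charges are IAO charges and the bond orders are of Wiberg's kind, in the IAO basis, at B3LYP-D3(BJ)/def2-SVP. The new bonds appear as C8-C1 with a bond order of 0.17 at the transition state and C2-C7 with a bond order of 0.19. The bonds inherited from the two partners appear as C8-N3 with a bond order of 2.14, C1-C7 with a bond order of 2.53 and C2-N3 with a bond order of 1.44. C8-C1 has made 16% of its change in bond order, and C2-C7 has made 19% of its change in bond order. On average the two forming bonds stand at 17% of their change in bond order. The blind forecast that the transition state would be early holds: the saddle point is early.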